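`O=c1o[cH:7][cH:5][cH:6][cH:1]1.CC(=O)N(C)[CH:2]=[CH2:9]`

Which bonds have to be made and which broken at C1, C2, C7 and C9 in `O=c1o[cH:7][cH:5][cH:6][cH:1]1.CC(=O)N(C)[CH:2]=[CH2:9]>>CC(=O)N(C)[C@@H:2]1[C@H:1]2C(=O)O[C@H:7]([CH:5]=[CH:6]2)[CH2:9]1`?

The step drawn here, read from left to right, is a Diels-Alder reaction of a 2-pyrone with an alkene. Two bonds form, C1-C2 and C7-C9, and no bond breaks.

What are the two molecules? One, `O=c1[cH:1][cH:6][cH:5][cH:7]o1`, is a six-membered ring of five carbons and one oxygen, with a carbonyl group in the ring. The ring oxygen is bonded to the carbonyl carbon on one side and to C7 on the other. From C7 the ring runs on through C5 and C6 to C1, and C1 closes it at the carbonyl carbon. Each of these four labelled carbons carries one hydrogen. The other molecule, `[CH2:9]=[CH:2]N(C)C(C)=O`, is an alkene: C9 is its methylene end, and C2 carries one hydrogen and a nitrogen. That nitrogen bears a methyl group and an acetyl group, which makes it the nitrogen of an amide.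

What sits at the reacting atoms? C1 stands next to the ring carbonyl group, and C7 bears the ring oxygen. C2 bears the amide nitrogen, and C9 bears two hydrogens. The new connections therefore join the carbon beside the carbonyl group to the carbon with the nitrogen, and the carbon with the ring oxygen to the methylene end.

Which other bonds change as drawn? In the ring as drawn, C1-C6 and C5-C7 are double bonds, and each drops to a single bond. C2-C9, the double bond of the alkene, also drops to a single bond. C6-C5, single in the ring as drawn, rises to a double bond.

What does the product look like? It is `CC(=O)N(C)[C@H:2]1[CH2:9][C@H:7]2[CH:5]=[CH:6][C@@H:1]1C(=O)O2`. C1 and C7 are now the two junction carbons, and three bridges of two atoms each run between them. One bridge is the carbonyl carbon with the ring oxygen, still joined as an ester group. One is C6 with C5, and one is C2 with C9. The amide nitrogen stays on C2, and C9 is now a methylene group within a ring.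

A bond's progress is the share made of its change in Wiberg bond order from end to end of the path; the energies, electronic, in the gas phase, at B3LYP-D3(BJ)/def2-SVP, count from the complex of the two partners. This step's barrier is 26.2 kcal/mol and its reaction energy -7.9 kcal/mol. The saddle point has C1-C2 at 2.71 Å (bond order 0.20) and C7-C9 at 1.89 Å (bond order 0.57).

At the saddle point the two forming bonds have come 40% of their way on the mean; its class, 181 steps computed alike, has a median of 40%, with eight of ten from 37% to 43%: this step lies inside that span. Of these steps the half with a reaction energy of -14.4 kcal/mol or under has its saddle points at a median of 40%, the other half at 41%: within a point of each other: in this class the two halves do not part; this step is of the less downhill half. Three classes, computed alike and ordered by their median reaction energies, each with that median and, behind it, the median of how far the bonds have come at its saddle points: an allylboration of an aldehyde, 88 steps: -35.9 kcal/mol, 38%; this step's class, 181 steps: -14.4 kcal/mol, 40%; a [3,3]-sigmatropic shift of an allylic azide (Winstein rearrangement), 72 steps: +3.5 kcal/mol, 52%. In this step's class the bonds have come within 3 points of the class's median in eight of ten or more of the steps: so much to allow for on a next step of the class. This step's reaction energy is better taken from ωB97M-V/def2-TZVP, which on the same geometries gives -15.3 kcal/mol. At ωB97M-V/def2-TZVP the median reaction energy for this step's class would be about -21 kcal/mol in place of -14.4 kcal/mol.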